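The ring in which the bonds change holds five atoms, and the reaction as drawn is `[CH:8]#[N+:4][O-:2].CN(C)[C:7]#[N:3]>>CN(C)[c:7]1[o:2][n:4][cH:8][n:3]1`. Walk round that ring: C7, O2, N4, C8, N3, and back to C7. Three of these atoms, C8, N4 and O2, come from `[CH:8]#[N+:4][O-:2]`, where N4 carries a plus charge, O2 a minus charge, and C8 one hydrogen. The other two, C7 and N3, are the cyano group of `CN(C)[C:7]#[N:3]`, and the dimethylamino group stays on C7 throughout. The step drawn here, read from left to right, is a 1,3-dipolar cycloaddition of a nitrile oxide to a nitrile. Two bonds form: C8-N3 and O2-C7. C8-N4 and N3-C7 are triple bonds on the left and ring bonds on the right. N4-O2 is drawn as a single bond on both sides.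

When I read a computed barrier for a step like this, I want to know which number I am being handed. How high is the climb to the saddle point? From which starting point is it counted? What becomes of it at other levels of theory?

A number needs its terms, and here they are simple: unless something else is named, an energy here is an electronic energy at ωB97M-V/def2-TZVP on geometries from B3LYP-D3(BJ)/def2-SVP in the gas phase, and a barrier is counted from the separated molecules. On those terms the calculation gives a barrier of 14.0 kcal/mol in electronic energy above the separated molecules at ωB97M-V/def2-TZVP//B3LYP-D3(BJ)/def2-SVP in the gas phase. A second starting point is the complex of the two partners, the minimum at the reactant end of the path. From that minimum the climb comes out as a barrier of 20.5 kcal/mol in electronic energy above the complex of the two partners at ωB97M-V/def2-TZVP//B3LYP-D3(BJ)/def2-SVP in the gas phase.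

How far apart do the two starting points lie? Counted from the complex of the two partners the barrier in electronic energy at B3LYP-D3(BJ)/def2-SVP in the gas phase is 8.8 kcal/mol higher than counted from the separated molecules. One caution: in a basis of this size each partner borrows the other's basis functions once the two are close, which lowers the complex and the transition state by a few kcal/mol against the separated molecules (basis-set superposition).

Now for the method. The geometries stay exactly as they are, and only the method that prices them changes. On the geometries optimised at B3LYP-D3(BJ)/def2-SVP, the saddle point's and those of the minima on both sides, the barrier in electronic energy above the separated molecules in the gas phase comes to 10.9 kcal/mol at B3LYP-D3(BJ)/def2-SVP, 13.1 kcal/mol at B3LYP/6-31G(d), 12.8 kcal/mol at B3LYP-D3(BJ)/def2-TZVP, 15.8 kcal/mol at M06-2X/def2-TZVP and 14.0 kcal/mol at ωB97M-V/def2-TZVP. Each of the others can then be set against the level of the geometries. Going from B3LYP-D3(BJ)/def2-SVP to B3LYP/6-31G(d)//B3LYP-D3(BJ)/def2-SVP, in electronic energy in the gas phase, raises the barrier, counted from the separated molecules, by 2.2 kcal/mol. In the same way, going from B3LYP-D3(BJ)/def2-SVP to B3LYP-D3(BJ)/def2-TZVP//B3LYP-D3(BJ)/def2-SVP, in electronic energy in the gas phase, raises the barrier, counted from the separated molecules, by 1.9 kcal/mol. For the last comparison, going from B3LYP-D3(BJ)/def2-SVP to M06-2X/def2-TZVP//B3LYP-D3(BJ)/def2-SVP, in electronic energy in the gas phase, raises the barrier, counted from the separated molecules, by 4.9 kcal/mol.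

Where does the step lead? It leads to `CN(C)[c:7]1[n:3][cH:8][n:4][o:2]1`, a five-membered ring that keeps the dimethylamino group on C7. The step has a -55.8 kcal/mol reaction energy in electronic energy between the minima at the two ends of the path at B3LYP-D3(BJ)/def2-SVP in the gas phase. It also has a -61.7 kcal/mol reaction energy in electronic energy between the minima at the two ends of the path at ωB97M-V/def2-TZVP//B3LYP-D3(BJ)/def2-SVP in the gas phase.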